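`c1ccc(Oc2ccc[c:2]([N:5]=[N+:3]=[N-:1])[n:4]2)cc1`

A: Start with the pyridine ring. The azide chain is attached at C2 through N5, and C2 is bonded directly to the ring nitrogen N4. The other carbon bonded to N4 carries the phenoxy group, an oxygen bridge to a phenyl ring. The three remaining ring carbons carry hydrogens.

B: So the azide and the phenoxy oxygen both stand on neighbours of N4. Where does the chain end?

A: At N1, with N3 in the middle. The reactant is drawn with a formal plus on N3 and a formal minus on N1. The step as drawn is `c1ccc(Oc2ccc[c:2]([N:5]=[N+:3]=[N-:1])[n:4]2)cc1>>c1ccc(Oc2ccc[c:2]3[n:5][n:3][n:1][n:4]23)cc1`.

B: Nothing enters or leaves, then?

A: Nothing. Both sides have the same atoms, so this is an isomerisation: the chain closes on the ring nitrogen. N1 has one neighbour in the reactant and two in the product, N3 and N4.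

B: And N4?

A: It has two neighbours in the reactant, both ring carbons, and three in the product, where N1 joins them. One new bond forms, N4-N1, and no bond breaks.

B: What ring results?

A: The product has a five-membered ring of four nitrogens and one carbon, fused to the six-membered ring. It is drawn without formal charges.

B: Does the phenoxy group take part in any of this?

A: None of its bonds stands among those that change. It remains on its carbon on both sides.

B: How high is the barrier to that closure?

A: Each number in a solvent rests on single points at the gas-phase geometries, in electronic energy at B3LYP-D3(BJ)/def2-SVP, and is set against the gas phase; the barrier is counted from the minimum at the reactant end of the path; up to 0.5 kcal/mol counts as about the same. For the closure at N4 the calculation finds a barrier of 23.7 kcal/mol in the gas phase.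

B: In the conductor-like model acetonitrile lowers the barrier by 1.8 kcal/mol and toluene lowers it by 0.9 kcal/mol.

A: In SMD acetonitrile lowers the barrier by 2.8 kcal/mol and toluene lowers it by 1.6 kcal/mol.

B: For acetonitrile SMD leaves the barrier 1.0 kcal/mol below the conductor-like model's, the larger of the two gaps between the models.

A: The charges are IAO charges.

B: The labelled atoms are the three azide nitrogens N5, N3 and N1, the ring carbon C2 that bears the chain, and the ring nitrogen N4; N4-N1 forms, C2-N5 gains double-bond character, and N3-N1 changes its bond order.

A: At the transition state the labelled atoms bear 0.41 e less charge, signs aside, than at the reactant end of the path.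

B: In every 100 steps computed alike whose labelled atoms bear over 0.10 e less charge, signs aside, at the transition state, acetonitrile in the conductor-like model lowers the barrier in 31, raises it in 34 and leaves it about the same in 35: this step belongs to the 31 with the lower barrier; in SMD acetonitrile lowers this step's barrier.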